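`CO[C:6]([O:3][C@@H:2](c1cccc(Cl)c1)[CH:9]=[CH2:5])=[CH2:4]`

Let us start with what hangs on the reacting atoms. C6 carries a methoxy group, O3 and the methylene end C4. C2 carries O3, a chlorophenyl ring and the vinyl unit made of C9 and C5. We write the step out in full: `CO[C:6]([O:3][C@@H:2](c1cccc(Cl)c1)[CH:9]=[CH2:5])=[CH2:4]>>CO[C:6](=[O:3])[CH2:4][CH2:5]/[CH:9]=[CH:2]\c1cccc(Cl)c1`.

As drawn, from left to right, this step is a Claisen-type [3,3]-sigmatropic rearrangement of an allyl vinyl or allyl aryl ether, sulfide or amine.

Which bonds change? C4-C5 forms and O3-C2 breaks. C6-O3 rises to a double bond and C4-C6 drops to a single bond. C2-C9 rises to a double bond and C9-C5 drops to a single bond. At the transition state the reacting atoms form a ring of six atoms, in a chair.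

How high should the climb be? The forecaster reasoned that the methoxy group would stabilise partial positive character at C6 and so lower the barrier. It reasoned that the chlorophenyl group would do likewise at C2 and that the chlorine would temper this help. The forecaster expected a penalty too, since the cis alkene should need a pseudoaxial aryl group in the chair. It concluded that the barrier should come from balancing that help against that penalty.

And the whole step? The forecaster reasoned that a carbon-oxygen double bond and a carbon-carbon single bond should pay for a weak carbon-carbon double bond and a carbon-oxygen single bond. It expected conjugation of the new alkene with the aryl ring to help, and it thought the same-side alkene geometry would take back some of that.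

Now we need energies. What follows is electronic energy at ωB97M-V/def2-TZVP on geometries from B3LYP-D3(BJ)/def2-SVP in the gas phase wherever nothing else is named, with each barrier counted from the reactant at its lowest located minimum.

The climb comes out as a barrier in electronic energy above the reactant at its lowest located minimum at ωB97M-V/def2-TZVP//B3LYP-D3(BJ)/def2-SVP in the gas phase that comes to 26.4 kcal/mol. The blind forecast of 27.0 kcal/mol for the barrier in electronic energy above the reactant at its lowest located minimum at ωB97M-V/def2-TZVP//B3LYP-D3(BJ)/def2-SVP in the gas phase was 0.6 kcal/mol too high, which counts as a hit.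

Moving the zero, we read a barrier in electronic energy above the minimum at the reactant end of the path at ωB97M-V/def2-TZVP//B3LYP-D3(BJ)/def2-SVP in the gas phase that comes to 17.3 kcal/mol.

Now the level of theory: keeping the structures of the saddle point and of the minima on both sides as B3LYP-D3(BJ)/def2-SVP gave them, the barrier in electronic energy above the reactant at its lowest located minimum in the gas phase is 19.4 kcal/mol at B3LYP-D3(BJ)/def2-SVP, 27.0 kcal/mol at M06-2X/def2-TZVP, 26.3 kcal/mol at ωB97X-D/def2-SVP and 26.4 kcal/mol at ωB97M-V/def2-TZVP. We take the shifts one at a time. Going from B3LYP-D3(BJ)/def2-SVP to M06-2X/def2-TZVP//B3LYP-D3(BJ)/def2-SVP, in electronic energy in the gas phase, raises the barrier, counted from the reactant at its lowest located minimum, by 7.6 kcal/mol. Going from B3LYP-D3(BJ)/def2-SVP to ωB97X-D/def2-SVP//B3LYP-D3(BJ)/def2-SVP, in electronic energy in the gas phase, raises the barrier, counted from the reactant at its lowest located minimum, by 6.9 kcal/mol.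

We end on where the step leads. The step has a reaction energy in electronic energy between the separate, relaxed molecules of the two sides at ωB97M-V/def2-TZVP//B3LYP-D3(BJ)/def2-SVP in the gas phase that comes to -36.1 kcal/mol. The blind forecast of -22.0 kcal/mol for the reaction energy in electronic energy between the separate, relaxed molecules of the two sides at ωB97M-V/def2-TZVP//B3LYP-D3(BJ)/def2-SVP in the gas phase was 14.1 kcal/mol too high. The path has a reaction energy in electronic energy between the minima at the two ends of the path at ωB97M-V/def2-TZVP//B3LYP-D3(BJ)/def2-SVP in the gas phase that comes to -45.2 kcal/mol. It also has a reaction energy in electronic energy between the minima at the two ends of the path at B3LYP-D3(BJ)/def2-SVP in the gas phase that comes to -46.2 kcal/mol.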